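`C=[C:7]1[C-:5](N)[C@@H:3](C)[N@@H+:2]1N`

Notes to self on the ring opening, and on how its barrier depends on the level.

The bonds change in a ring of four atoms: N2, C3, C5 and C7. In the reactant `C=[C:7]1[C-:5](N)[C@@H:3](C)[N@@H+:2]1N` these four are joined N2-C3, C3-C5, C5-C7 and C7-N2. N2 is drawn with a positive formal charge and carries a hydrogen and an amino group. C5 is drawn with a negative formal charge and carries an amino group of its own. C3 bears a methyl group and a hydrogen. C7 holds the exocyclic methylene end.

Reading across to the product `C=[C:7](/[C:5](N)=[CH:3]\C)[NH:2]N`: N2-C3 breaks, and that opens the four-membered cycle into a chain. C5-C3 rises to a double bond. Both formal charges are gone in the drawn product, N2 stays attached to C7 as part of a hydrazine-type group, and C7 keeps its methylene end. At the saddle point the reacting atoms form a ring of four atoms. The whole step written out is `C=[C:7]1[C-:5](N)[C@@H:3](C)[N@@H+:2]1N>>C=[C:7](/[C:5](N)=[CH:3]\C)[NH:2]N`.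

The saddle point and the minima on either side of it were optimised at B3LYP-D3(BJ)/def2-SVP, in the gas phase. Every other level below is a single point on those structures.

Questions to keep open while reading on. How high is the climb to cut one ring bond in a species drawn with separated charges? How much does that number move when the level is changed? Does the dispersion term matter for a molecule of this size? What do the reaction energies look like across the same levels?

Convention for what comes next: barriers are counted from the minimum at the reactant end of the path; unless something else is named they are given in electronic energy, in the gas phase, at B3LYP-D3(BJ)/def2-SVP.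

Barriers, going through the levels by name: keeping the structures of the saddle point and of the minima on both sides as B3LYP-D3(BJ)/def2-SVP gave them, the barrier in electronic energy above the minimum at the reactant end of the path in the gas phase is 10.3 kcal/mol at B3LYP-D3(BJ)/def2-SVP, 10.4 kcal/mol at B3LYP/def2-SVP, 13.1 kcal/mol at M06-2X/def2-TZVP and 12.7 kcal/mol at ωB97M-V/def2-TZVP.

Reaction energies get their own paragraph. At the geometry's own level the calculation gives a reaction energy of -58.5 kcal/mol in electronic energy between the minima at the two ends of the path at B3LYP-D3(BJ)/def2-SVP in the gas phase. With the dispersion term left off it gives a reaction energy of -58.2 kcal/mol in electronic energy between the minima at the two ends of the path at B3LYP/def2-SVP//B3LYP-D3(BJ)/def2-SVP in the gas phase. Next in line, the calculation gives a reaction energy of -56.6 kcal/mol in electronic energy between the minima at the two ends of the path at M06-2X/def2-TZVP//B3LYP-D3(BJ)/def2-SVP in the gas phase. The remaining level yields a reaction energy of -56.1 kcal/mol in electronic energy between the minima at the two ends of the path at ωB97M-V/def2-TZVP//B3LYP-D3(BJ)/def2-SVP in the gas phase.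

Now the shifts of the barrier against the geometry's own level, in the same order. For the dispersion term, the calculation finds that at B3LYP-D3(BJ)/def2-SVP, in electronic energy, the D3(BJ) dispersion term moves the barrier, counted from the minimum at the reactant end of the path, by 0.1 kcal/mol, which counts as about the same. For the next level, the calculation finds that in electronic energy in the gas phase, the change from B3LYP-D3(BJ)/def2-SVP to M06-2X/def2-TZVP//B3LYP-D3(BJ)/def2-SVP raises the barrier, counted from the minimum at the reactant end of the path, by 2.8 kcal/mol. For the remaining one, in electronic energy in the gas phase, the change from B3LYP-D3(BJ)/def2-SVP to ωB97M-V/def2-TZVP//B3LYP-D3(BJ)/def2-SVP raises the barrier, counted from the minimum at the reactant end of the path, by 2.5 kcal/mol.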